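`C[N:1]([O:3][CH:6](C)C)[C:2](N)=O`

C6-N1 has to form and C6-O3 has to break in the reaction `C[N:1]([O:3][CH:6](C)C)[C:2](N)=O>>C[N+:1]([O-:3])([C:2](N)=O)[CH:6](C)C`. A carbon-nitrogen bond forms and a carbon-oxygen bond breaks: this step and the other members of its class, steps that start from one molecule, taken from two public data sets and computed anew, share this pattern of bonds. In the steps of one class the same bonds change and the same ones share an atom; the members have at most 10 non-hydrogen atoms. The reactant is a urea substituted on one of its two nitrogens. Its carbonyl carbon C2 carries a doubly bonded oxygen, an unsubstituted amino group and N1. N1, the substituted nitrogen, has three neighbours: C2, a methyl group and O3. O3 has two neighbours, N1 and C6, and links the nitrogen to an isopropyl group. C6 is the central carbon of that group, carrying one hydrogen and two methyl groups, with O3 as its one bond to an atom other than carbon or hydrogen. All the atoms of the reactant are uncharged as drawn. C6 and N1 share O3 as a common neighbour and have no bond between them in the reactant. In the product, C6-N1 is the new bond and C6-O3 is lost. N1 now bears four carbon and oxygen substituents and a formal positive charge, with the isopropyl group among them; O3 is bonded to N1 alone and bears a formal negative charge. The two barriers are taken from the minimum at the reactant end of the path; one level serves throughout, B3LYP-D3(BJ)/def2-SVP in the gas phase, for geometries and harmonic frequencies too; in this class one molecule passes through the saddle point. No vibration is ever at rest; what all of them keep at absolute zero is the zero-point energy, and its change enters the barrier. This step's barrier is 78.3 kcal/mol in electronic energy and 76.1 kcal/mol with zero-point energy: a correction of -2.2 kcal/mol. Over 111 counted steps of the class: a median correction of -1.9 kcal/mol, -2.2 kcal/mol to -1.4 kcal/mol for four in five; this step's correction lies at the lower end of that range. An estimate for a further step of the class: its electronic barrier with 1.9 kcal/mol taken off, give or take 0.5 kcal/mol; at least four counted steps in five bear that out. 78.3 kcal/mol less 1.9 kcal/mol leaves 76.4 kcal/mol; computed: 76.1 kcal/mol; the gap, 0.3 kcal/mol, lies inside the margin.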